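The bonds to be made in `[CH:8]#[N+:4][NH-:9].COC[C:5](C)=[CH2:1]>>COC[C@@:5]1(C)[CH:8]=[N:4][NH:9][CH2:1]1` are C8-C5 and N9-C1; no bond breaks outright. C8-N4 drops to a double bond and C5-C1 drops to a single bond. The three-atom partner, a nitrile imine, is a chain of C8, N4 and N9: C8 carries one hydrogen and a triple bond to N4, N4 bears a formal positive charge, and N9 carries one hydrogen and a formal negative charge. The two ends of this chain are C8 and N9, and these are the atoms that take up new bonds. The other partner is an alkene whose double bond joins C5 to the terminal methylene carbon C1. C5 carries a methyl group and a methoxymethyl group, and C1 carries two hydrogens. The connectivity of the product pins down the orientation: C8 is bonded to C5, and N9 to C1. Reading round the product, the atoms run C5, C8, N4, N9, C1 and back to C5, so a five-membered ring closes. In that ring C8 keeps its hydrogen and is double-bonded to N4, N9 keeps its hydrogen, and C1 is a ring methylene. No hydrogen moves between atoms: each atom that carries hydrogen on the left carries the same number on the right. C5 now carries four different groups (methyl, methoxymethyl, C8 and C1), and the product is drawn with one configuration at this centre. The formal charges on N4 and N9 are absent from the drawn product, which is neutral at every atom. The methoxymethyl group carries no changing bond: its oxygen and the methyl on it stand unchanged on both sides. All of this happens in the same step, and at its saddle point the reacting atoms form a ring of five atoms. Each number in a solvent rests on single points at the gas-phase geometries, in electronic energy at B3LYP-D3(BJ)/def2-SVP, and is set against the gas phase; the barrier is counted from the complex of the two partners; up to 0.5 kcal/mol counts as about the same. For the step as drawn the calculation finds a barrier of 13.1 kcal/mol in the gas phase. The conductor-like model raises the barrier by 1.8 kcal/mol in acetonitrile and raises it by 1.0 kcal/mol in toluene. SMD raises the barrier by 1.1 kcal/mol in acetonitrile and raises it by 0.2 kcal/mol in toluene: the second counts as about the same as in the gas phase. The two continuum models part most for toluene: SMD gives a barrier 0.8 kcal/mol lower than the conductor-like model. Charges are IAO charges. The labelled atoms are C8, N4 and N9 of the three-atom chain and C5 and C1 of the alkene, and at them C8-C5 and N9-C1 form, C8-N4 drops to a double bond and C5-C1 drops to a single bond. The labelled atoms bear 0.27 e less charge, whatever its sign, at the transition state than at the reactant end of the path. Of every 100 steps computed alike whose labelled atoms bear over 0.10 e less charge, signs aside, at the transition state, acetonitrile in the conductor-like model lowers the barrier in 31, leaves it about the same in 36 and raises it in 33: this step is one of the 33 with the higher barrier; in SMD acetonitrile raises this step's barrier.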